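`C=[C:7](C[N:4]=[C:3](N)N)[NH2:5]`

Two bonds have to be made and one broken: C3-N5 forms, C7-N4 forms, and C7-N5 breaks. In the reactant `C=[C:7](C[N:4]=[C:3](N)N)[NH2:5]` the amino nitrogen N5 stands on the alkene carbon C7, and a methylene group links C7 to the imine nitrogen N4 of the guanidine unit. In the product `C=[C:7]1C[N:4]1[C:3](N)(N)[NH2:5]` N5 stands on C3, which then carries three amino groups, and N4 is bonded to C7. C7, the methylene carbon and N4 are thereby joined in a three-membered ring with the methylene end still attached outside it. The C3-N4 bond, drawn double in the reactant, drops to a single bond. The amino group thus changes places between two carbons while N4 takes the position it leaves. At the saddle point the reacting atoms C3, N4, C7 and N5 form a ring of four atoms.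

The saddle point and the minima on both sides were optimised at B3LYP-D3(BJ)/def2-SVP; every other level enters as a single point on those structures. Two questions are open. How high is the barrier for this exchange? How much does the number move when the level changes?

A convention comes first: what follows is electronic energy at B3LYP-D3(BJ)/def2-SVP in the gas phase wherever nothing else is named, with each barrier counted from the minimum at the reactant end of the path. For the climb the calculation gives a barrier of 95.7 kcal/mol in electronic energy above the minimum at the reactant end of the path at B3LYP-D3(BJ)/def2-SVP in the gas phase. For the energy between the two ends it gives a reaction energy of 36.5 kcal/mol in electronic energy between the minima at the two ends of the path at B3LYP-D3(BJ)/def2-SVP in the gas phase.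

The same functional stripped of its correction is the nearest neighbour by name, and there the calculation gives a barrier of 96.4 kcal/mol in electronic energy above the minimum at the reactant end of the path at B3LYP/def2-SVP//B3LYP-D3(BJ)/def2-SVP in the gas phase. As for the correction itself, at B3LYP-D3(BJ)/def2-SVP, in electronic energy, the D3(BJ) dispersion term moves the barrier, counted from the minimum at the reactant end of the path, by 0.7 kcal/mol, which counts as about the same.

The next functional comes with the triple-zeta basis, and the calculation gives a barrier of 93.3 kcal/mol in electronic energy above the minimum at the reactant end of the path at M06-2X/def2-TZVP//B3LYP-D3(BJ)/def2-SVP in the gas phase. Against the level of the geometry, going from B3LYP-D3(BJ)/def2-SVP to M06-2X/def2-TZVP//B3LYP-D3(BJ)/def2-SVP, in electronic energy in the gas phase, lowers the barrier, counted from the minimum at the reactant end of the path, by 2.4 kcal/mol. The accompanying value for the two ends is a reaction energy of 31.6 kcal/mol in electronic energy between the minima at the two ends of the path at M06-2X/def2-TZVP//B3LYP-D3(BJ)/def2-SVP in the gas phase.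

For the remaining functional, in that same basis, the calculation gives a barrier of 91.9 kcal/mol in electronic energy above the minimum at the reactant end of the path at ωB97M-V/def2-TZVP//B3LYP-D3(BJ)/def2-SVP in the gas phase. Alongside it stands a reaction energy of 33.1 kcal/mol in electronic energy between the minima at the two ends of the path at ωB97M-V/def2-TZVP//B3LYP-D3(BJ)/def2-SVP in the gas phase. Against the level of the geometry, going from B3LYP-D3(BJ)/def2-SVP to ωB97M-V/def2-TZVP//B3LYP-D3(BJ)/def2-SVP, in electronic energy in the gas phase, lowers the barrier, counted from the minimum at the reactant end of the path, by 3.8 kcal/mol.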